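Notes to self: read the groups first. The 4-chlorophenyl member is drawn as `Clc1ccc(/[CH:8]=[S+:3]/[O-:5])cc1.c1coc([C:6]#[CH:1])n1>>Clc1ccc([C@@H:8]2[S:3][O:5][CH:1]=[C:6]2c2ncco2)cc1`. The isopropyl member starts from `CC(C)/[CH:8]=[S+:3]/[O-:5]` and meets the same alkyne, `[CH:1]#[C:6]c1ncco1`. The varied group sits directly on C8, at one end of the carbon-sulfur-oxygen unit, and C8 is an atom that gains a bond. O5 stands at the other end of that unit. On the alkyne, C6 carries the oxazole ring and C1 is the terminal carbon. C8-C6 and O5-C1 are the two new bonds. C8-S3 drops to a single bond, and C6-C1 goes from the triple bond of the alkyne to a double bond. The product ring closes on five atoms: C8, S3, O5, C1 and C6.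

The forecaster reasoned that the 4-chlorophenyl ring would conjugate with the carbon-sulfur pi bond and stabilize the reactant. It reasoned that C8 would lose that conjugation on the way to the transition state and that part of the stabilization would return as barrier. The chlorine was thought to lower the filled orbitals of the unit and weaken their match with the alkyne. The forecaster expected the isopropyl group to raise the filled orbital, with no pi system to lose. The forecaster judged the space around C8 to matter less than these electronic terms. The forecaster concluded that the isopropyl member would have the lower barrier, and it guessed a size for the gap.

Energies are given in electronic energy at ωB97M-V/def2-TZVP//B3LYP-D3(BJ)/def2-SVP in the gas phase, unless something else is named, and a barrier is counted from the separated molecules. On the direction, the blind forecast that the isopropyl member would have the lower barrier does not hold: the barrier in electronic energy above the separated molecules at ωB97M-V/def2-TZVP//B3LYP-D3(BJ)/def2-SVP in the gas phase for the isopropyl member, 18.2 kcal/mol, is higher than that for the 4-chlorophenyl member, 16.3 kcal/mol. The blind forecast of 2.0 kcal/mol for the gap by which the isopropyl member would lie below the other, both barriers taken in electronic energy above the separated molecules at ωB97M-V/def2-TZVP//B3LYP-D3(BJ)/def2-SVP in the gas phase, came out 3.9 kcal/mol too large. Going from the isopropyl member to the other, the barrier in electronic energy above the separated molecules at ωB97M-V/def2-TZVP//B3LYP-D3(BJ)/def2-SVP in the gas phase of the 4-chlorophenyl member lies 1.9 kcal/mol below that of the isopropyl member. The barrier in electronic energy above the separated molecules at B3LYP-D3(BJ)/def2-SVP in the gas phase for the 4-chlorophenyl member, 5.4 kcal/mol, is lower than that for the isopropyl member, 6.7 kcal/mol.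

Now the two transition states. The bond orders are of Wiberg's kind, in the IAO basis, at B3LYP-D3(BJ)/def2-SVP. The transition state is early in both members. The group stands on C8. The next bond to ask about is C8-C6. The optimised structures have 2.44 Å for C8-C6 and 1.91 Å for O5-C1 at the transition state of the 4-chlorophenyl member, beside 2.41 Å for C8-C6 and 1.98 Å for O5-C1 at the transition state of the isopropyl member. The two members are about the same in the C8-C6 distance and the mean share of their change in bond order that the two forming bonds have made, all at the transition state.

That leaves the bond at the other end of the unit, and the way the two new bonds share the change. O5-C1 at the transition state of the 4-chlorophenyl member, 1.91 Å, is shorter than that bond at the transition state of the isopropyl member, 1.98 Å. On evenness, the synchronicity at the transition state of the 4-chlorophenyl member, 0.75, is smaller than that at the transition state of the isopropyl member, 0.90. The step ends at the closed ring, and there the reaction energy in electronic energy between the separate, relaxed molecules of the two sides at ωB97M-V/def2-TZVP//B3LYP-D3(BJ)/def2-SVP in the gas phase for the isopropyl member, -59.9 kcal/mol, is lower than that for the 4-chlorophenyl member, -58.5 kcal/mol.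

And the O5-C1 distance at the transition state, beside the barrier?

In this pair the lower barrier in electronic energy above the separated molecules at ωB97M-V/def2-TZVP//B3LYP-D3(BJ)/def2-SVP in the gas phase goes with the shorter O5-C1 distance at the transition state.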